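I read the drawing first: `C[C@@H:4]1[CH:1]=[C:7](c2ncco2)[CH2:3][C:9]1=[O:6]>>C/[CH:4]=[CH:1]/[C:7](c1ncco1)=[CH2:3].[C-:9]#[O+:6]`. The ring has five atoms: C4, C1, C7, C3 and C9. C4 carries a methyl group and is bonded to the carbonyl carbon C9. C1 bears one hydrogen and is double-bonded to C7. C7 carries the oxazole ring. C3 is a methylene between C7 and C9, and O6 is double-bonded to C9.

Now I go through the bonds. C4-C9 breaks. C3-C9 breaks. C4-C1 rises to a double bond, and C7-C3 rises to a double bond. C1-C7 drops to a single bond. C9-O6 ends as the triple bond of carbon monoxide. The step drawn here, read from left to right, is a cheletropic loss of carbon monoxide from a cyclic ketone to a diene.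

I fix the geometries next. The saddle point and the minima on both sides were optimised at B3LYP-D3(BJ)/def2-SVP. Every other level is a single point on those geometries. What does each of those levels do to the barrier? How high is the barrier at each one? What reaction energy does each one give?

I settle the convention before any energy: energies are given in electronic energy at B3LYP-D3(BJ)/def2-SVP in the gas phase, unless something else is named, and a barrier is counted from the reactant at its lowest located minimum.

I begin with the level that keeps the functional and swaps the basis set. Set against B3LYP-D3(BJ)/def2-SVP, B3LYP-D3(BJ)/6-31G(d)//B3LYP-D3(BJ)/def2-SVP lowers the barrier, counted from the reactant at its lowest located minimum, by 1.8 kcal/mol, both in electronic energy in the gas phase. Next I swap the functional and return to the original basis set. Set against B3LYP-D3(BJ)/def2-SVP, ωB97X-D/def2-SVP//B3LYP-D3(BJ)/def2-SVP raises the barrier, counted from the reactant at its lowest located minimum, by 8.4 kcal/mol, both in electronic energy in the gas phase. I keep that second functional and swap the basis set. Set against B3LYP-D3(BJ)/def2-SVP, ωB97X-D/6-311+G(d,p)//B3LYP-D3(BJ)/def2-SVP raises the barrier, counted from the reactant at its lowest located minimum, by 5.0 kcal/mol, both in electronic energy in the gas phase. One further basis set remains with that functional. Set against B3LYP-D3(BJ)/def2-SVP, ωB97X-D/def2-TZVP//B3LYP-D3(BJ)/def2-SVP raises the barrier, counted from the reactant at its lowest located minimum, by 4.6 kcal/mol, both in electronic energy in the gas phase.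

Now the barriers themselves, in the same order. The calculation gives a 51.4 kcal/mol barrier in electronic energy above the reactant at its lowest located minimum at B3LYP-D3(BJ)/def2-SVP in the gas phase. Next comes a 49.6 kcal/mol barrier in electronic energy above the reactant at its lowest located minimum at B3LYP-D3(BJ)/6-31G(d)//B3LYP-D3(BJ)/def2-SVP in the gas phase. The same saddle point carries a 59.8 kcal/mol barrier in electronic energy above the reactant at its lowest located minimum at ωB97X-D/def2-SVP//B3LYP-D3(BJ)/def2-SVP in the gas phase. Then I read a 56.4 kcal/mol barrier in electronic energy above the reactant at its lowest located minimum at ωB97X-D/6-311+G(d,p)//B3LYP-D3(BJ)/def2-SVP in the gas phase. The final value is a 56.0 kcal/mol barrier in electronic energy above the reactant at its lowest located minimum at ωB97X-D/def2-TZVP//B3LYP-D3(BJ)/def2-SVP in the gas phase.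

I turn to the reaction energies, in that order again. The step comes out with a 29.9 kcal/mol reaction energy in electronic energy between the separate, relaxed molecules of the two sides at B3LYP-D3(BJ)/def2-SVP in the gas phase. Next I have a 29.9 kcal/mol reaction energy in electronic energy between the separate, relaxed molecules of the two sides at B3LYP-D3(BJ)/6-31G(d)//B3LYP-D3(BJ)/def2-SVP in the gas phase. The third entry is a 34.5 kcal/mol reaction energy in electronic energy between the separate, relaxed molecules of the two sides at ωB97X-D/def2-SVP//B3LYP-D3(BJ)/def2-SVP in the gas phase. Then comes a 29.9 kcal/mol reaction energy in electronic energy between the separate, relaxed molecules of the two sides at ωB97X-D/6-311+G(d,p)//B3LYP-D3(BJ)/def2-SVP in the gas phase. I finish with a 28.8 kcal/mol reaction energy in electronic energy between the separate, relaxed molecules of the two sides at ωB97X-D/def2-TZVP//B3LYP-D3(BJ)/def2-SVP in the gas phase.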